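In the drawn reaction `COC(=O)[C:5]1=[CH:6][C@H:1]2C[C@](C)(C=O)[C@@H:8]1[O:4][C:9]2=O>>COC(=O)[C:5]1=[CH:8][C@@](C)(C=O)C[CH:1]=[CH:6]1.O=[C:9]=[O:4]`, a methyl ester group sits on the alkene carbon C5, next to C8, and a carbon bearing a methyl group and a formyl group is the other carbon neighbour of C8. As drawn, from left to right, this step is a retro-Diels-Alder loss of carbon dioxide from the bicyclic adduct of a 2-pyrone and an alkene. The reactant is built on a ring of six carbons: C5, C6, C1, a methylene carbon, the carbon with the methyl and formyl groups, and C8. C5 and C6 share the double bond of this ring, and C6 carries one hydrogen. C1 and C8 each carry one hydrogen and are the two bridgeheads; a bridge of O4 and C9 spans them, with O4 on C8 and C9 on C1. C9 also bears a doubly bonded oxygen, and the bridge is a lactone. Two bonds break: C1-C9 and C8-O4. O4-C9 rises to a double bond, and O4 and C9 leave as `O=C=O`. In the ring, C1-C6 rises to a double bond, C5-C8 rises to a double bond, and C6-C5 drops to a single bond. The carbocyclic product `COC(=O)[C:5]1=[CH:8][C@@](C)(C=O)C[CH:1]=[CH:6]1` is a cyclohexadiene. Its diene unit runs C8, C5, C6, C1, with the ester group on the inner carbon C5, the carbon with the methyl and formyl groups bonded to the end C8, and the methylene carbon bonded to the end C1. A solvent model enters by single points alone, on the geometries optimised in the gas phase; the zero of every barrier is the reactant at its lowest located minimum; all barriers rest on electronic energies from B3LYP-D3(BJ)/def2-SVP. This step has a barrier of 32.5 kcal/mol in the gas phase and one of 31.5 kcal/mol in a conductor-like polarizable continuum model of acetonitrile; that makes a shift of -1.0 kcal/mol. Taking the 400 counted steps of the class together, the median shift of the barrier is -1.8 kcal/mol; eight of ten lie between -2.4 kcal/mol and -0.8 kcal/mol; this step, itself counted, lies within that span. With a further step of the class in view, the barrier in the conductor-like model of acetonitrile is estimated as the one in the gas phase less 1.8 kcal/mol; that estimate has a margin of 1.0 kcal/mol (so far does the span reach from its median); no error of a continuum model is in that margin, only the spread of the shift; at 1.0 kcal/mol the margin is over half of the median's 1.8 kcal/mol: the rule says which way the barrier shifts rather than how far. For the step at hand, 32.5 kcal/mol less 1.8 kcal/mol gives 30.7 kcal/mol, beside 31.5 kcal/mol computed in the conductor-like model of acetonitrile; the two lie 0.8 kcal/mol apart, inside the margin; the barrier in the gas phase, left as it is, lies 1.0 kcal/mol from the value computed in the conductor-like model of acetonitrile.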